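The forecaster could see two drawn reactants, the drawn product, the list of bonds that change and the method by which the question was to be answered. It could see no geometry, no energy and no electron count of any kind. In the names used below, partner A is `[CH2-:8]/[N+:4](C)=[CH:7]\C#N`, which bears N4, C7 and C8, and partner B is `[CH2:3]=[C:9](C)C=O`, which bears C3 and C9. The reaction as drawn is `C/[N+:4]([CH2-:8])=[CH:7]/C#N.C[C:9](C=O)=[CH2:3]>>C[N:4]1[CH2:8][CH2:3][C@:9](C)(C=O)[C@@H:7]1C#N`. In partner A the nitrogen N4 carries a methyl group and lies between two carbon ends: C8, a methylene, and C7, which bears a cyano group. In partner B the double bond joins C3, a methylene, to C9, which bears a methyl group and a formyl group. The product is a five-membered ring, `C[N:4]1[CH2:8][CH2:3][C@:9](C)(C=O)[C@@H:7]1C#N`, in which C9 has four carbon neighbours. C7-C9 forms and C8-C3 forms, and these are the two ring-closing bonds.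

From this substitution pattern the forecaster reasoned toward unequal bond lengths at the saddle point. It thought of C8 as the more exposed and more charge-bearing end of partner A, and it thought that the cyano group would draw charge away from C7. The forecaster judged C3 to be the end of the alkene made receptive by the neighbouring formyl group, while C9 was thought to be the less accessible carbon. The forecaster concluded that C8-C3 should be the shorter contact and that C7-C9 should remain the longer one. On the energy, the forecaster argued that an ylide of this type should add to such an alkene with ease, and that the exchange of two pi bonds for two sigma bonds should release much free energy. The barrier from the complex was expected to be small. The forecaster inferred that the transition state would lie toward the reactant side of the path.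

The calculation was carried out for the exo arrangement, with the formyl group s-trans to the C9-C3 double bond, and the path has a single stage. The geometry comes before the energies. For the bond to the substituted alkene carbon, the optimised saddle point has C7-C9 at 2.67 Å at the transition state. On this distance, the forecast of 2.60 Å for C7-C9 was 0.07 Å too short, which counts as a hit. The bond between the two methylene ends appears as C8-C3 at 2.22 Å. The forecast of 2.20 Å for C8-C3 was 0.02 Å too short, which counts as a hit. For reference, the ring once closed shows C7-C9 at 1.59 Å at the product end of the path and C8-C3 at 1.54 Å.

Distances say only part of what a bond has become, and the electron distribution adds a second reading. A definition is needed here: by bond order is meant the Wiberg bond order in the IAO basis, by charge the IAO charge, at B3LYP-D3(BJ)/def2-SVP. In these terms, the bond order of C7-C9 at the transition state, 0.17, is smaller than that of C8-C3, 0.37. Set against the whole change from one end of the path to the other, C7-C9 has made 19% of its change in bond order at the transition state, and C8-C3 has made 37% of its change in bond order. The alkene bond of partner B stands as C9-C3 with a bond order of 1.52. In the mean, on average the two forming bonds stand at 28% of their change in bond order. As to where the saddle point lies along the path, the blind forecast that the transition state would be early holds: this is an early transition state.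

The flow of charge between the partners can be stated as well: partner A has given up 0.14 e of charge at the transition state. The frontier orbitals give the accompanying comparison, namely that the gap from the HOMO of partner A to the LUMO of partner B at B3LYP-D3(BJ)/def2-SVP, 3.5 eV, is smaller than the gap from the HOMO of partner B to the LUMO of partner A at B3LYP-D3(BJ)/def2-SVP, 5.7 eV.

There remain the energies, for which a convention has to be fixed: energies are given in free energy (harmonic, 1 M) at M06-2X/def2-TZVP//B3LYP-D3(BJ)/def2-SVP in the gas phase, unless something else is named, and a barrier is counted from the complex of the two partners. The ring closure comes with a reaction energy in free energy (harmonic, 1 M) between the minima at the two ends of the path at M06-2X/def2-TZVP//B3LYP-D3(BJ)/def2-SVP in the gas phase that comes to -32.5 kcal/mol. The height of the saddle point depends on the functional, as a second method illustrates with a barrier of 13.8 kcal/mol in free energy (harmonic, 1 M) above the complex of the two partners at ωB97M-V/def2-TZVP//B3LYP-D3(BJ)/def2-SVP in the gas phase. The reference method of this discussion yields a barrier of 14.0 kcal/mol in free energy (harmonic, 1 M) above the complex of the two partners at M06-2X/def2-TZVP//B3LYP-D3(BJ)/def2-SVP in the gas phase. Against that value, the blind forecast of 12.5 kcal/mol for the barrier in free energy (harmonic, 1 M) above the complex of the two partners at M06-2X/def2-TZVP//B3LYP-D3(BJ)/def2-SVP in the gas phase was 1.5 kcal/mol too low, which counts as a hit.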